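In `FC(F)(F)c1ccc(C[C:9]#[CH:7])cc1.C[S:8][OH:2]>>C[S@@:8]([C:9](Cc1ccc(C(F)(F)F)cc1)=[CH2:7])=[O:2]` three bonds are at stake: C7-H2 and C9-S8 form, and O2-H2 breaks. The step drawn here, read from left to right, is a syn addition of a sulfenic acid to an alkyne over five centres, giving the vinyl sulfoxide.

The left side holds two molecules. In `[CH:7]#[C:9]Cc1ccc(C(F)(F)F)cc1` the alkyne carbon C7 stands at the end of the chain and bears one hydrogen; C9, its partner in the triple bond, carries a methylene group, and that methylene links it to a benzene ring with a trifluoromethyl group in the para position. In `C[S:8][OH:2]` S8 carries a methyl group and O2, and O2 carries H2. On the right, `[CH2:7]=[C:9](Cc1ccc(C(F)(F)F)cc1)[S@:8](C)=[O:2]` has S8 on C9, with the methyl group and O2 still on S8, and the former H2 on C7, now a terminal methylene carbon. C7-C9 is drawn triple on the left and double on the right, and S8-O2 single on the left and double on the right. The atoms H2 and S8 thus land on the two carbons of the same alkyne, H2 on the terminal one and S8 on the inner one.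

The drawing leaves three matters open: the place of the transition state on the path, its height, and the order in which the bonds change.

Two conventions come in here. What follows is electronic energy at B3LYP-D3(BJ)/def2-SVP in the gas phase wherever nothing else is named, with each barrier counted from the complex of the two partners. By bond order is meant the Wiberg bond order in the IAO basis, by charge the IAO charge. The atoms to look at are H2, C7, C9 and S8. 2% of the way along the stretch of the path in which the bonds change the electronic energy at B3LYP-D3(BJ)/def2-SVP in the gas phase lies 5.6 kcal/mol above the complex of the two partners; C7-H2 measures 1.90 Å (bond order 0.07), C9-S8 measures 2.83 Å (0.06), O2-H2 measures 0.98 Å (0.80).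

Where on the path does the transition state lie? The transition state comes at 51% of the stretch of the path in which the bonds change. The path has a single stage.

How high does it stand? The calculation gives a barrier in electronic energy above the complex of the two partners at B3LYP-D3(BJ)/def2-SVP in the gas phase that comes to 15.4 kcal/mol. Beside it stands a barrier in electronic energy above the complex of the two partners at ωB97M-V/def2-TZVP//B3LYP-D3(BJ)/def2-SVP in the gas phase that comes to 19.0 kcal/mol.

And how far have the three bonds gone in their change at that saddle point? At the transition state the three forming and breaking bonds stand, on average, at 41% of their change in bond order; under 40% counts as early and over 60% as late, so it is central; the per cent of the stretch measures something else, the place on the way.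

Do O2-H2 and C7-H2 change together, or one after the other? Along the path O2-H2 and C7-H2 change together, and O2-H2 and C7-H2 are about equally far along at the transition state.

The remaining bond, C9-S8, forms in the same step. At which point of the stretch does each of the three bonds reach the midpoint of its change? C7-H2 has made half of its change by 55% of the stretch of the path in which the bonds change; C9-S8 has made half of its change by 53% of that stretch; O2-H2 has made half of its change by 54% of that stretch.

Look next at H2, to be read against both O2 and C7, and at S8 on C9. 98% of the way along the stretch of the path in which the bonds change the electronic energy at B3LYP-D3(BJ)/def2-SVP in the gas phase lies 10.2 kcal/mol below the complex of the two partners; C7-H2 measures 1.10 Å (bond order 0.89), C9-S8 measures 2.01 Å (0.76), O2-H2 measures 1.97 Å (0.05).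

The path goes on beyond the point at 98% of that stretch: the energy there is still 6.1 kcal/mol above the minimum at the product end of the path. The calculation finds a reaction energy in electronic energy between the minima at the two ends of the path at B3LYP-D3(BJ)/def2-SVP in the gas phase that comes to -16.3 kcal/mol. The def2-SVP basis is too small for the bonds of oxidised sulfur. On the same geometries the more reliable ωB97M-V/def2-TZVP gives this step a reaction energy of -23.5 kcal/mol.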